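`O=[N+]([O-])/[CH:1]=[CH:6]/[CH:4]=[CH2:9].O=C(C(F)(F)F)[CH:5]=[CH2:2]>>O=C(C(F)(F)F)[C@H:5]1[CH2:9][CH:4]=[CH:6][C@@H:1]([N+](=O)[O-])[CH2:2]1`

`C/[CH:1]=[CH:6]/[CH:4]=[CH2:9].O=C(C(F)(F)F)[CH:5]=[CH2:2]>>C[C@@H:1]1[CH:6]=[CH:4][CH2:9][C@H:5](C(=O)C(F)(F)F)[CH2:2]1`

Each of the two reactions drawn here, read from left to right, is a Diels-Alder reaction.

Both the nitro member and the methyl member take the same dienophile, `[CH2:2]=[CH:5]C(=O)C(F)(F)F`: an alkene unit, C5-C2, with a trifluoroacetyl group on C5 and with C2 as a methylene end. The diene of each member is an open chain of four carbons in the sequence C1, C6, C4, C9, with double bonds at C6-C1 and C9-C4, a single bond at C4-C6, and C9 as a methylene end. Two bonds form in both reactions: C9-C5 joins one end of the diene to the carbon of the dienophile that bears the trifluoroacetyl group, and C1-C2 joins the other end of the diene to the methylene end of the dienophile. No bond breaks: C9-C4, C6-C1 and C5-C2 each drop to a single bond, and C4-C6 rises to a double bond. The one group that is changed stands on C1, as the dienes `[CH2:9]=[CH:4]/[CH:6]=[CH:1]/[N+](=O)[O-]` and `[CH2:9]=[CH:4]/[CH:6]=[CH:1]/C` show: a nitro group, bonded through its nitrogen, in the nitro member, and a methyl group in the methyl member. C1 gains the new bond C1-C2, so the changed group sits directly on a reacting atom. Each product is a cyclohexene, a ring of six carbons in the sequence C1, C2, C5, C9, C4, C6, with its double bond at C4-C6 and the trifluoroacetyl group on C5. C2 lies between C5 and C1. The nitro member gives `O=C([C@H:5]1[CH2:9][CH:4]=[CH:6][C@@H:1]([N+](=O)[O-])[CH2:2]1)C(F)(F)F`, with the nitro group on C1, and the methyl member gives `C[C@@H:1]1[CH:6]=[CH:4][CH2:9][C@H:5](C(=O)C(F)(F)F)[CH2:2]1`, with the methyl group on C1.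

No lower barrier is named where the two lie within 1.0 kcal/mol; a barrier means, for both members, the height above the separated molecules; one set of geometries, from the gas phase, serves both media; every barrier below is an electronic energy at B3LYP-D3(BJ)/def2-SVP.

In the gas phase, the nitro member has a barrier of 6.4 kcal/mol and the methyl member one of 5.6 kcal/mol: the two lie 0.8 kcal/mol apart, too close to call.

The nitro member comes to a barrier of 6.6 kcal/mol in a conductor-like polarizable continuum model of toluene, the methyl member to one of 5.2 kcal/mol; the gap is 1.4 kcal/mol, and the lower barrier is the methyl member's.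

From the gas phase to the conductor-like model of toluene the nitro member's barrier moves by +0.2 kcal/mol and the methyl member's by -0.4 kcal/mol; the gap, the methyl member's barrier less the nitro member's, goes from -0.8 kcal/mol to -1.4 kcal/mol: a move of 0.6 kcal/mol.

Taking the counted pairs of the class together, 3,493 pairs of 3,736 reactions, the sizes of the moves have these medians: 0.4 kcal/mol for a barrier, 0.2 kcal/mol for a gap; for eight of ten gaps the move is 0.5 kcal/mol or less; the order that is called in the gas phase, in 2,041 pairs, stands in the conductor-like model of toluene in 1,891, is turned round in none and is too close to call in 150; this pair is one of those counted.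

When a further pair of the class is taken up, the gap in the conductor-like model of toluene is estimated as the gap in the gas phase, plus or minus 0.5 kcal/mol in eight cases of ten; against a gap's 0.2 kcal/mol, a barrier's own median move is 0.4 kcal/mol: twice as much or more; these numbers leave aside how near the continuum model comes to the truth.

This pair's gap moves by 0.6 kcal/mol, beyond the 0.5 kcal/mol that eight of ten keep; too close to call in the gas phase, the pair's order is called in the conductor-like model of toluene: the methyl member has the lower barrier.

How often such an estimate holds was counted on some computed cases of the class; for further cases it may hold less often.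

Outside that comparison, on the same geometries, the more reliable ωB97M-V/def2-TZVP gives gas-phase barriers of 13.6 kcal/mol for the nitro member and 12.5 kcal/mol for the methyl member.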